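In `FC(F)[CH2:7][OH:4].C[C:8](C)=[N:3]c1ccncc1>>FC(F)[CH:7]=[O:4].C[CH:8](C)[NH:3]c1ccncc1`, C7 carries the difluoromethyl group, the hydroxyl oxygen O4 and H7, and O4 holds H4. C8 carries two methyl groups and a double bond to N3, and N3 bears the pyridine ring.

The step drawn here, read from left to right, is an uncatalysed transfer of two hydrogens from an alcohol to an imine.

Which bonds change? H7-C8 and H4-N3 form, while H7-C7 and O4-H4 break. C7-O4 rises to a double bond and C8-N3 drops to a single bond.

How high should the barrier be? The forecaster reasoned that a double transfer without a catalyst would be costly, with two bonds breaking as two form. The forecaster argued that the difluoromethyl group would make O4-H4 more acidic and help the proton leg, but it expected C7-H7 to be a poorer hydride donor. The pyridine ring should make N3 a weaker base, and C8 should still be a decent hydride acceptor.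

How should the energy balance of the step stand? Turning the alcohol into the aldehyde should cost energy, and the fluorines should make that aldehyde less stable still. Reducing the carbon-nitrogen double bond should release energy, and the forecaster expected the amine nitrogen's lone pair to add stabilization by donating into the ring. The imine should give up its conjugation with the ring. The forecaster concluded that these effects would roughly cancel and leave the step slightly downhill.

From here on, unless the sentence names something else, read every energy as electronic energy at ωB97M-V/def2-TZVP on geometries from B3LYP-D3(BJ)/def2-SVP in the gas phase and every barrier as measured from the separated molecules. The calculation finds a barrier that comes to 31.6 kcal/mol in electronic energy above the separated molecules at ωB97M-V/def2-TZVP//B3LYP-D3(BJ)/def2-SVP in the gas phase. The blind forecast of 37.0 kcal/mol for the barrier in electronic energy above the separated molecules at ωB97M-V/def2-TZVP//B3LYP-D3(BJ)/def2-SVP in the gas phase lies 5.4 kcal/mol over the calculated value.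

What does the kind of energy do to that figure? Zero-point energy brings a barrier that comes to 30.6 kcal/mol in electronic energy with zero-point energy above the separated molecules at ωB97M-V/def2-TZVP//B3LYP-D3(BJ)/def2-SVP in the gas phase. The enthalpy of activation is the heat content of the saddle point minus that of the reactants, with zero-point and thermal motion included. In those terms the step has a barrier that comes to 29.7 kcal/mol in enthalpy above the separated molecules at ωB97M-V/def2-TZVP//B3LYP-D3(BJ)/def2-SVP in the gas phase. Going from electronic energy to enthalpy at B3LYP-D3(BJ)/def2-SVP in the gas phase lowers the barrier, counted from the separated molecules, by 1.9 kcal/mol.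

Free energy is the next kind, and here the step has a barrier that comes to 45.1 kcal/mol in free energy (harmonic, 1 atm) above the separated molecules at ωB97M-V/def2-TZVP//B3LYP-D3(BJ)/def2-SVP in the gas phase. Going from electronic energy to free energy (harmonic, 1 atm) at B3LYP-D3(BJ)/def2-SVP in the gas phase raises the barrier, counted from the separated molecules, by 13.5 kcal/mol. Going from electronic energy to free energy (low modes after Grimme, 1 atm) at B3LYP-D3(BJ)/def2-SVP in the gas phase raises the barrier, counted from the separated molecules, by 13.6 kcal/mol. Another treatment of the low modes yields a barrier that comes to 45.2 kcal/mol in free energy (low modes after Grimme, 1 atm) above the separated molecules at ωB97M-V/def2-TZVP//B3LYP-D3(BJ)/def2-SVP in the gas phase. The other standard state brings a barrier that comes to 43.3 kcal/mol in free energy (harmonic, 1 M) above the separated molecules at ωB97M-V/def2-TZVP//B3LYP-D3(BJ)/def2-SVP in the gas phase and a barrier that comes to 43.4 kcal/mol in free energy (low modes after Grimme, 1 M) above the separated molecules at ωB97M-V/def2-TZVP//B3LYP-D3(BJ)/def2-SVP in the gas phase. Going from electronic energy to free energy (harmonic, 1 M) at B3LYP-D3(BJ)/def2-SVP in the gas phase raises the barrier, counted from the separated molecules, by 11.7 kcal/mol. Going from electronic energy to free energy (low modes after Grimme, 1 M) at B3LYP-D3(BJ)/def2-SVP in the gas phase raises the barrier, counted from the separated molecules, by 11.8 kcal/mol.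

And the level of theory? Level after level on the same structures (the saddle point and the minima on both sides, from B3LYP-D3(BJ)/def2-SVP), the barrier in electronic energy above the separated molecules in the gas phase reads 19.9 kcal/mol at B3LYP-D3(BJ)/def2-SVP, 29.8 kcal/mol at B3LYP/6-31G(d), 25.0 kcal/mol at PBE0-D3(BJ)/def2-TZVP, 28.8 kcal/mol at ωB97X-D/6-311+G(d,p) and 31.6 kcal/mol at ωB97M-V/def2-TZVP. In electronic energy in the gas phase, the change from B3LYP-D3(BJ)/def2-SVP to B3LYP/6-31G(d)//B3LYP-D3(BJ)/def2-SVP raises the barrier, counted from the separated molecules, by 9.9 kcal/mol. In electronic energy in the gas phase, the change from B3LYP-D3(BJ)/def2-SVP to PBE0-D3(BJ)/def2-TZVP//B3LYP-D3(BJ)/def2-SVP raises the barrier, counted from the separated molecules, by 5.1 kcal/mol. In electronic energy in the gas phase, the change from B3LYP-D3(BJ)/def2-SVP to ωB97X-D/6-311+G(d,p)//B3LYP-D3(BJ)/def2-SVP raises the barrier, counted from the separated molecules, by 8.9 kcal/mol.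

Where does the step lead? The molecules show a reaction energy of 1.9 kcal/mol in electronic energy between the separate, relaxed molecules of the two sides at ωB97M-V/def2-TZVP//B3LYP-D3(BJ)/def2-SVP in the gas phase. The path shows a reaction energy of 1.9 kcal/mol in electronic energy between the minima at the two ends of the path at ωB97M-V/def2-TZVP//B3LYP-D3(BJ)/def2-SVP in the gas phase. The geometry's own level shows a reaction energy of 1.2 kcal/mol in electronic energy between the minima at the two ends of the path at B3LYP-D3(BJ)/def2-SVP in the gas phase. The blind forecast of -2.0 kcal/mol for the reaction energy in electronic energy between the separate, relaxed molecules of the two sides at ωB97M-V/def2-TZVP//B3LYP-D3(BJ)/def2-SVP in the gas phase lies 3.9 kcal/mol under the calculated value.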